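`COc1ccc([S@:2](=O)[O:5][C:3](C)(C)[C:9]#[CH:8])cc1`

What does one swap on S2 do to this rearrangement? I start from the drawings. The 4-methoxyphenyl member is `COc1ccc([S@:2](=O)[O:5][C:3](C)(C)[C:9]#[CH:8])cc1>>COc1ccc([S:2](=O)([CH:8]=[C:9]=[C:3](C)C)=[O:5])cc1`. The 3,5-difluorophenyl member is `C[C:3](C)([C:9]#[CH:8])[O:5][S@@:2](=O)c1cc(F)cc(F)c1>>C[C:3](C)=[C:9]=[CH:8][S:2](=O)(c1cc(F)cc(F)c1)=[O:5]`. I go through them atom by atom. Both share one chain: S2 carries O5, O5 carries C3, C3 carries two methyl groups and C9, and C9 is triply bonded to the terminal carbon C8. C8-S2 forms. C3-O5 breaks. O5 stays on S2, with S2-O5 going from a single to a double bond, and S2 ends with two oxygens. C8, C9 and C3 end as a chain with two double bonds in a row. The one difference is the ring on S2. One ring has a methoxy group para to S2. The other has two fluorines meta to S2. So the change sits directly on an atom that gains a bond.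

I write down what is open. Does the barrier move with the swap? How far has each bond come in each member? What sits on the reacting atoms?

Energies come first. Unless something else is named, barriers are counted from the reactant at its lowest located minimum and given in electronic energy, in the gas phase, at ωB97M-V/def2-TZVP//B3LYP-D3(BJ)/def2-SVP. In the calculation, going from the 3,5-difluorophenyl member to the 4-methoxyphenyl member lowers the barrier in electronic energy above the reactant at its lowest located minimum at ωB97M-V/def2-TZVP//B3LYP-D3(BJ)/def2-SVP in the gas phase by 4.1 kcal/mol, from 30.5 kcal/mol to 26.4 kcal/mol. The geometry step has its own numbers: the barrier in electronic energy above the reactant at its lowest located minimum at B3LYP-D3(BJ)/def2-SVP in the gas phase for the 3,5-difluorophenyl member, 29.9 kcal/mol, and that for the 4-methoxyphenyl member, 29.7 kcal/mol, are about the same.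

Now I look at the two transition states. In each, the reacting atoms form a ring of five atoms. The bond orders are of Wiberg's kind, in the IAO basis and the charges are IAO charges, at B3LYP-D3(BJ)/def2-SVP. The swapped ring sits on S2. I take C8-S2 now, the bond at that atom. In the computed structures, C8-S2 at the transition state of the 3,5-difluorophenyl member, 2.40 Å, is longer than that bond at the transition state of the 4-methoxyphenyl member, 2.03 Å. Then C3-O5, the bond at the other end of O5. For this one, C3-O5 at the transition state of the 4-methoxyphenyl member, 1.62 Å, is shorter than that bond at the transition state of the 3,5-difluorophenyl member, 1.95 Å.

Which of the two bonds has come further in each member? At the transition state of the 4-methoxyphenyl member, C8-S2 is further along than C3-O5. In the other member, C3-O5 is further along than C8-S2 at the transition state of the 3,5-difluorophenyl member. Where do these saddle points sit on the path? The transition state is central in both members. And where does each member end? The reaction energy in electronic energy between the reactant and the product, each at its lowest located minimum at ωB97M-V/def2-TZVP//B3LYP-D3(BJ)/def2-SVP in the gas phase for the 3,5-difluorophenyl member, -12.7 kcal/mol, is higher than that for the 4-methoxyphenyl member, -14.1 kcal/mol.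

I move on to the charges, atom by atom around the ring. At S2, the charge on S2 at the transition state of the 4-methoxyphenyl member, 1.60 e, is more positive than that at the transition state of the 3,5-difluorophenyl member, 1.47 e. At C8, the charge on C8 at the transition state of the 3,5-difluorophenyl member, -0.21 e, is more positive than that at the transition state of the 4-methoxyphenyl member, -0.32 e. At C3, the charge on C3 at the transition state of the 3,5-difluorophenyl member, 0.21 e, and that at the transition state of the 4-methoxyphenyl member, 0.22 e, are about the same. At O5, the charge on O5 at the transition state of the 4-methoxyphenyl member, -0.65 e, is more positive than that at the transition state of the 3,5-difluorophenyl member, -0.74 e.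

Does the charge on O5 at the transition state go along with the barrier in this pair?

In this pair the lower barrier in electronic energy above the reactant at its lowest located minimum at ωB97M-V/def2-TZVP//B3LYP-D3(BJ)/def2-SVP in the gas phase goes with the less negative charge on O5 at the transition state.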